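In `CC(C)C/[C:5](=[CH:3]/[N-:10][N+:8]#[C:7]C)[CH3:6]>>CC(C)C[C:5](/[CH:3]=[N:10]\[N:8]=[CH:7]\C)=[CH2:6]`, a methyl group stands on the nitrile carbon C7, and the far vinyl carbon C5 carries another methyl group, C6, beside an isobutyl group. The left side is `CC#[N+][N-]/C=C(\C)CC(C)C`, and the right side is `C=C(/C=N\N=C\C)CC(C)C`.

The step drawn here, read from left to right, is a [1,6] shift of hydrogen from a methyl group, cis to the dipole on the far carbon of the vinyl group, to the nitrile carbon of an N-vinyl nitrile imine, giving an azine.

This shift is one of two rival steps of this nitrile imine, and this calculation does not show it to beat the other, ring closure to a 4H-pyrazole.

The left-hand molecule is the nitrile imine: C7, N8 and N10 make up the dipole, and the vinyl group runs from N10 through C3 to C5. N10 carries a formal negative charge and N8 a formal positive charge. The right-hand molecule is the azine, an isomer of the nitrile imine, and it has a methylene end at C5 and carries no formal charges. H6-C7 is the one new bond on the product side, and H6-C6 is the one bond gone. C7 now bears the former H6 beside its methyl group, and C6 is left with two hydrogens. C6-C5 rises to a double bond. C3-N10 rises to a double bond as well. C5-C3 drops to a single bond. N8-C7 is drawn triple on the left and double on the right.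

For both reaction energies the reactant side's energy is taken off the product side's: a difference between the reactant and the product, each at its lowest located minimum; a single level serves throughout, B3LYP-D3(BJ)/def2-SVP in the gas phase, for geometries and harmonic frequencies too; throughout this class one molecule becomes another; for the free energies every species is an ideal gas at 1 atm and 298.15 K; the entropy term is minus the temperature times the change of entropy, product side less reactant side, a plus sign for entropy lost. A correction of +2.4 kcal/mol leads from this step's reaction energy of -19.2 kcal/mol in electronic energy to -16.8 kcal/mol in free energy. The number of molecules stays the same, so translation and nearly all rotation carry over: the entropy term alone comes to +2.0 kcal/mol; zero-point energy and thermal enthalpy make up the other +0.4 kcal/mol of the correction. For the 17,607 computed steps of whatever class in which one molecule becomes another, the largest with 26 non-hydrogen atoms, the correction has a median of +0.1 kcal/mol, and four in five lie between -1.6 kcal/mol and +3.1 kcal/mol; so the rule by the count of molecules reads, for a step of no known class: its electronic reaction energy unchanged, with 3.0 kcal/mol as the margin. For the 99 steps counted in this class alone the correction has a median of +1.4 kcal/mol and spans +0.6 kcal/mol to +2.5 kcal/mol in four cases of five; this step lies inside that range. On a further step of the class the estimate of the reaction energy in free energy is its electronic reaction energy plus 1.4 kcal/mol, with a margin of 1.1 kcal/mol (that range's widest reach from the median: at least four in five of the counted corrections are inside that margin); such a margin covers the correction alone and says nothing of how accurate either reaction energy is; a class whose margin is over half of its median (1.1 kcal/mol on 1.4 kcal/mol) settles the correction's sign in four cases of five and leaves its size between +0.6 kcal/mol and +2.5 kcal/mol: the sign carries over, the amount does not. Worked on this step, the rule by the count of molecules keeps -19.2 kcal/mol; the calculation has -16.8 kcal/mol; the two lie 2.4 kcal/mol apart, inside the count's margin of 3.0 kcal/mol. The class's rule on this step: -19.2 kcal/mol plus 1.4 kcal/mol gives -17.8 kcal/mol, which lies 1.0 kcal/mol from the computed -16.8 kcal/mol, inside the class's margin of 1.1 kcal/mol; the nearer estimate is the class's.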